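In this step, what sits on the reacting carbons, and which of their bonds change?

Take the drawing and read the groups off it: `C[C@@:5]1(N2CCCC2)[CH:2]=[CH:4][CH2:7]1>>C/[C:5](N1CCCC1)=[CH:2]/[CH:4]=[CH2:7]`. The step drawn here, read from left to right, is an electrocyclic ring opening of a cyclobutene.

Start at C5. This ring carbon has three carbon neighbours and one nitrogen neighbour: a methyl group, the ring atoms C2 and C7, and the nitrogen of a pyrrolidine ring. It carries no hydrogen, and the drawing gives it a defined configuration, so C5 is a stereocentre in the reactant. The pyrrolidine ring is five-membered, and its nitrogen is bonded to three carbons and carries no hydrogen.

Now walk round the other ring. C2 stands next to C5 and carries one hydrogen. C2 is double-bonded to C4, which also carries one hydrogen. C7 is a methylene carbon with two hydrogens, bonded to both C4 and C5, and this closes the four-membered ring. Both substituents therefore stand on C5, while C2, C4 and C7 carry only hydrogens beyond their ring bonds.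

Four bonds among these atoms change in the step. C5-C7 breaks, and this is what opens the ring. C5-C2 rises to a double bond. C4-C7 rises to a double bond. C2-C4 drops to a single bond. The bonds to the methyl group, the nitrogen and the hydrogens stay as they are.

What is new in the product is an open chain with a double bond at each end. C5 now bears the methyl group, the nitrogen and C2 as its three neighbours, and its stereocentre is gone. C7 is a terminal methylene carbon. Across C5-C2 the drawing places the methyl group trans to C4.

On geometries from B3LYP-D3(BJ)/def2-SVP throughout: electronic energies in the gas phase, with barriers from the reactant at its lowest located minimum. At M06-2X/def2-TZVP this step's barrier is 32.8 kcal/mol, at ωB97M-V/def2-TZVP 33.3 kcal/mol: a move by +0.5 kcal/mol. In its class, 208 steps computed alike, the same change comes to +0.3 kcal/mol in the median and to between 0.0 kcal/mol and +0.9 kcal/mol in eight of ten: this step lies inside that span. Between M06-2X/def2-TZVP and ωB97M-V/def2-TZVP the class's median move is small, +0.3 kcal/mol: on a next step of this class computed alike it is the allowance that counts: 0.6 kcal/mol around the barrier at M06-2X/def2-TZVP with the median added, as in eight of ten or more of these steps. This step's own sum, 33.1 kcal/mol, misses its barrier at ωB97M-V/def2-TZVP by 0.2 kcal/mol: within the allowance.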